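Student: A formyl group changes carbon across a nitrogen here; how high is the barrier, and what margin do I keep on a further step of this sort?

Tutor: Start with the drawing, `C/[C:4](O)=[N:2]/[CH:3](C)[CH:1]=O>>C[C:4](O)(/[N:2]=[CH:3]\C)[CH:1]=O`, where C3 carries a hydrogen, a methyl group and the formyl carbon C1, while C4 carries a methyl group and a hydroxyl group and is double-bonded to N2. In this step, as in every member of its class, a carbon-carbon bond forms, a carbon-carbon bond breaks, a carbon-nitrogen single bond becomes a double bond and a carbon-nitrogen double bond becomes a single bond; the members are steps that start from one molecule, all from two public data sets and recomputed here. For the class it counts which bonds change and which of them share an atom, nothing else in the molecule; no member has more than 10 non-hydrogen atoms.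

The reacting atoms lie along one open chain, C4, N2, C3, C1, with N2 between the two carbons that exchange the formyl group. C1 is the aldehyde carbon, bearing its hydrogen and a doubly bound oxygen. N2 bears no hydrogen and has only C3 and C4 as neighbours. C3-C1 breaks and C4-C1 forms in the same step, so the formyl group passes from C3 to C4. C4-N2 drops to a single bond and C3-N2 rises to a double bond. At the saddle point the reacting atoms C1, C3, N2 and C4 form a ring of four atoms. In the product C4 bears the formyl group beside its methyl and hydroxyl groups and N2, and C3 bears a hydrogen and a methyl group at the new double bond to N2.

B3LYP-D3(BJ)/def2-SVP for energies, geometries and harmonic frequencies alike, an ideal gas at 298.15 K and 1 atm; in this class one molecule passes through the saddle point, and barriers count from the minimum at the reactant end of the path. To reach a free energy of activation the electronic barrier is corrected for zero-point energy, for thermal enthalpy and, through minus the temperature times its change, for entropy. The electronic barrier of this step, 72.5 kcal/mol, becomes 70.3 kcal/mol in free energy: the correction amounts to -2.2 kcal/mol. Among 139 steps of this class the correction runs from -4.0 kcal/mol to -0.6 kcal/mol in four cases of five, with -2.2 kcal/mol as its median; the step told here lies inside that range. To estimate a further step of this class, take 2.2 kcal/mol off its electronic barrier and expect to be within 1.8 kcal/mol, as for at least four in five counted steps. 72.5 kcal/mol less 2.2 kcal/mol leaves 70.3 kcal/mol; computed: 70.3 kcal/mol; the gap, 0.0 kcal/mol, lies inside the margin.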